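I start with what is drawn. Here is the step: `c1ccc([N-:9][N+:6]#[C:7]C2CC2)cc1.C[N:1]=[CH2:5]>>C[N:1]1[C:7](C2CC2)=[N:6][N:9](c2ccccc2)[CH2:5]1`. I take the molecule on the left, `c1ccc([N-:9][N+:6]#[C:7]C2CC2)cc1`. C7 carries a cyclopropyl group. N9 carries a phenyl ring and the minus sign. N6 carries the plus sign and is bonded to both C7 and N9, with no group of its own. So the chain of atoms runs C7, N6, N9. Now the molecule on the right, `C[N:1]=[CH2:5]`. N1 carries a methyl group. C5 is a methylene end, and N1-C5 is drawn double.

The right side of the arrow is `C[N:1]1[C:7](C2CC2)=[N:6][N:9](c2ccccc2)[CH2:5]1`. I trace its ring: N1 to C7, C7 to N6, N6 to N9, N9 to C5, C5 back to N1. That ring has five members. Two bonds form: C7-N1 and N9-C5. C7-N6 is drawn triple on the left and double on the right. N1-C5 is drawn double on the left and single on the right. The cyclopropyl, phenyl and methyl groups keep their places on C7, N9 and N1.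

The step drawn here, read from left to right, is a 1,3-dipolar cycloaddition of a nitrile imine to an imine.

That settles the drawing. Now the path itself, and the terms for reading it. Unless something else is named, an energy here is an electronic energy at B3LYP-D3(BJ)/def2-SVP in the gas phase and a barrier is counted from the complex of the two partners. By bond order is meant the Wiberg bond order in the IAO basis, by charge the IAO charge.

Where on the path does the transition state lie? 21% of the stretch of the path in which the bonds change lies before the transition state. How far have the bond changes come at the transition state? Judged by how far the bond changes have come at the transition state, 19% on average (under 40% early, over 60% late), the transition state is early; the per cent of the stretch says where it lies on the way, which is another measure.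

I move on to C7 with N1, and N9 with C5. 21% of the way along the stretch of the path in which the bonds change, the electronic energy at B3LYP-D3(BJ)/def2-SVP in the gas phase lies 9.8 kcal/mol above the complex of the two partners; C7-N1 measures 2.12 Å (bond order 0.27), N9-C5 measures 2.54 Å (0.14).

How high is the climb? The calculation gives a barrier of 9.8 kcal/mol above the complex of the two partners, in electronic energy at B3LYP-D3(BJ)/def2-SVP in the gas phase. Beside it stands a barrier of 10.5 kcal/mol above the complex of the two partners, in electronic energy at ωB97M-V/def2-TZVP//B3LYP-D3(BJ)/def2-SVP in the gas phase.

Next, the two new bonds. Do C7-N1 and N9-C5 change together or one after the other? Along the path C7-N1 changes before N9-C5. C7-N1 is half changed at 33% of the stretch of the path in which the bonds change. N9-C5 is half changed at 66% of that stretch. The path runs in two stages through a single transition state, with no minimum between them.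

I look at N9 and C5 once more, with C7 and N1 beside them. 98% of the way along the stretch of the path in which the bonds change, the electronic energy at B3LYP-D3(BJ)/def2-SVP in the gas phase lies 37.9 kcal/mol below the complex of the two partners; C7-N1 measures 1.42 Å (bond order 1.04), N9-C5 measures 1.50 Å (0.95). The path goes on beyond the point at 98% of that stretch: the energy there is still 13.3 kcal/mol above the minimum at the product end of the path. The computed step comes to a reaction energy of -51.2 kcal/mol between the minima at the two ends of the path, in electronic energy at B3LYP-D3(BJ)/def2-SVP in the gas phase.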